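Which groups sit at the reacting atoms, and what stands on the far side of the arrow? The drawing gives both: `CC(=O)OC[C@:6]1([N+:2](=[O:3])[O-:5])CCCC[CH2:7]1>>CC(=O)OC[C:6]1=[CH:7]CCCC1.[N:2](=[O:3])[OH:5]`.

The step drawn here, read from left to right, is a five-centre loss of nitrous acid from a nitroalkane.

What does the reactant carry at those atoms? C6 is a ring carbon with no hydrogen. It holds the nitro group through C6-N2, and on the same carbon stands a methylene that bears an acetate ester. Within the nitro group, N2 has the formal positive charge and O5 the formal negative charge. C7 is the ring methylene next to C6, and H7 is one of its two hydrogens.

What size is the ring? The reactant's ring holds six carbon atoms and has no double bond.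

What stands on the product side? Two neutral molecules stand there. One is a cyclohexene with the ester-bearing methylene on an alkene carbon. The other is nitrous acid, in which O5 carries the former H7 and neither N2 nor O5 has a formal charge.

Which bonds are gone, and which are new? H7-C7 breaks, and C6-N2 breaks. H7-O5 is the new bond, joining the hydrogen from C7 to the oxygen that had the negative charge. C7-C6 rises to a double bond, and this is the alkene of the cyclohexene.

The geometries, the harmonic frequencies and the energies all come from one level, B3LYP-D3(BJ)/def2-SVP in the gas phase; for both reaction energies the reactant side's energy is taken off the product side's: a difference between the separate, relaxed molecules of the two sides; throughout this class one molecule becomes two; 298.15 K, every species an ideal gas at 1 atm. This step has an electronic reaction energy of 26.8 kcal/mol; in free energy it stands at 9.6 kcal/mol: a correction of -17.2 kcal/mol. The entropy term alone comes to -14.0 kcal/mol: two molecules move and turn freely where one did, and what was vibration is now free motion; zero-point energy and thermal enthalpy make up the other -3.2 kcal/mol of the correction. Taking every class together, over 8,144 computed steps in which one molecule becomes two, none larger than 24 non-hydrogen atoms, the median correction is -15.1 kcal/mol, four in five from -17.1 kcal/mol to -13.3 kcal/mol; for a step whose class is not counted, that gives: electronic reaction energy less 15.1 kcal/mol, margin 2.0 kcal/mol. The margin is too narrow for some kinds of splitting, though, which take off about 18 kcal/mol. In this class by itself 66 steps are counted: a median correction of -16.3 kcal/mol, with four in five from -17.2 kcal/mol to -15.7 kcal/mol; this step's own correction lies at the lower end of that range. On a further step of the class the estimate of the reaction energy in free energy is its electronic reaction energy less 16.3 kcal/mol, give or take 0.9 kcal/mol, that range's farthest reach from its median; neither margin says how accurate a reaction energy is at this level: each measures the spread of the correction. On this step, by the count of molecules alone, 26.8 kcal/mol less 15.1 kcal/mol gives 11.7 kcal/mol, 2.1 kcal/mol from the computed 9.6 kcal/mol: outside the count's margin of 2.0 kcal/mol. With the class's median instead, 26.8 kcal/mol less 16.3 kcal/mol makes 10.5 kcal/mol, 0.9 kcal/mol away from the computed 9.6 kcal/mol, inside the class's margin of 0.9 kcal/mol; on this step the class's rule is the closer of the two.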